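A: Take the reaction as drawn, `FC(F)(F)[C:5](/[CH:8]=[CH:9]\[CH3:7])=[CH:3]\c1ccccc1>>FC(F)(F)/[C:5](=[CH:8]/[CH:9]=[CH2:7])[CH2:3]c1ccccc1`. The trifluoromethyl group stands on C5, the phenyl ring stands on C3, and C7 is the methyl carbon at the end of the chain, bonded to C9.

B: Which bonds have to change?

A: The new bond H7-C3 forms, and the H7-C7 bond breaks. C7-C9 rises to a double bond, and C8-C5 rises to a double bond. C9-C8 drops to a single bond, and C5-C3 drops to a single bond.

A: As drawn, from left to right, this step is a [1,5]-sigmatropic hydrogen shift.

B: How high is the barrier of this step? And how far does that number move with the kind of energy and with the point the count starts from?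

A: We begin from one convention: the level is ωB97M-V/def2-TZVP//B3LYP-D3(BJ)/def2-SVP in the gas phase and the energies are given in electronic energy, unless something else is named; a barrier is counted from the reactant at its lowest located minimum. The calculation finds a barrier of 36.5 kcal/mol in electronic energy above the reactant at its lowest located minimum at ωB97M-V/def2-TZVP//B3LYP-D3(BJ)/def2-SVP in the gas phase.

B: What happens with zero-point energy?

A: The saddle point then has a barrier of 33.7 kcal/mol in electronic energy with zero-point energy above the reactant at its lowest located minimum at ωB97M-V/def2-TZVP//B3LYP-D3(BJ)/def2-SVP in the gas phase.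

B: And enthalpy?

A: Here we have a barrier of 33.1 kcal/mol in enthalpy above the reactant at its lowest located minimum at ωB97M-V/def2-TZVP//B3LYP-D3(BJ)/def2-SVP in the gas phase.

B: Free energy next, in the harmonic treatment.

A: That treatment brings a barrier of 34.4 kcal/mol in free energy (harmonic, 1 atm) above the reactant at its lowest located minimum at ωB97M-V/def2-TZVP//B3LYP-D3(BJ)/def2-SVP in the gas phase. Going from electronic energy to free energy (harmonic, 1 atm) at B3LYP-D3(BJ)/def2-SVP in the gas phase lowers the barrier, counted from the reactant at its lowest located minimum, by 2.1 kcal/mol.

B: What is different in the treatment of low modes after Grimme?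

A: It places the entropy of each vibration between that of a harmonic oscillator and that of a free rotor, the softer the vibration the closer to the rotor, while zero-point energy and enthalpy stay harmonic. For this saddle point it brings a barrier of 34.3 kcal/mol in free energy (low modes after Grimme, 1 atm) above the reactant at its lowest located minimum at ωB97M-V/def2-TZVP//B3LYP-D3(BJ)/def2-SVP in the gas phase.

B: And the standard state?

A: With the other standard state, the harmonic treatment comes to a barrier of 34.4 kcal/mol in free energy (harmonic, 1 M) above the reactant at its lowest located minimum at ωB97M-V/def2-TZVP//B3LYP-D3(BJ)/def2-SVP in the gas phase. The treatment of low modes comes to a barrier of 34.3 kcal/mol in free energy (low modes after Grimme, 1 M) above the reactant at its lowest located minimum at ωB97M-V/def2-TZVP//B3LYP-D3(BJ)/def2-SVP in the gas phase.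

B: Now the start of the count. This step has one molecule, and two partners play no part. Which minimum serves as the zero?

A: Each barrier so far names its own zero. The minimum at the reactant end of the path is a starting point of its own, and from there the count gives a barrier of 36.5 kcal/mol in electronic energy above the minimum at the reactant end of the path at ωB97M-V/def2-TZVP//B3LYP-D3(BJ)/def2-SVP in the gas phase.

B: Where does the step lead?

A: The path has a reaction energy in electronic energy between the minima at the two ends of the path at B3LYP-D3(BJ)/def2-SVP in the gas phase that comes to 2.7 kcal/mol. It also has a reaction energy in electronic energy between the minima at the two ends of the path at ωB97M-V/def2-TZVP//B3LYP-D3(BJ)/def2-SVP in the gas phase that comes to 0.5 kcal/mol.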